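Student: Which bonds have to be made and broken in `C=CC[N+:9](=[CH2:4])[O-:6].NC(=O)[CH:1]=[CH2:3]>>C=CC[N:9]1[CH2:4][C@H:1](C(N)=O)[CH2:3][O:6]1`, and how high is the barrier of this step?

Tutor: Read the labels on the two sides of the arrow.

As drawn, from left to right, this step is a 1,3-dipolar cycloaddition of a nitrone to an alkene. Two bonds have to be made, C4-C1 and O6-C3. No atom leaves either molecule, and the other changes you can read off the drawing are changes of bond order. The double bond C4-N9 drops to a single bond, and the double bond C1-C3 drops to a single bond. Between N9 and O6 the drawing shows a single bond on both sides of the arrow, and these two atoms stay joined.

Now look at what each molecule brings. In the nitrone, N9 carries a formal positive charge, a double bond to the methylene carbon C4, the oxygen O6 with its formal negative charge, and an allyl group. The allyl group has a double bond of its own, which takes no part in this step. The alkene has a primary amide group and a hydrogen on C1, while C3 is its methylene end. The amide group also comes through the step unchanged.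

The new bonds pair the ends of the two molecules: the carbon end of the nitrone, C4, joins the amide-bearing C1, and the oxygen end, O6, joins the methylene end C3. At the saddle point C4, C1, C3, O6 and N9 form the ring of the reacting atoms, and the shape is endo, with the amide carbonyl group s-cis to the reacting double bond C1-C3.

The product holds a new five-membered ring containing both new bonds, and it carries no formal charges. C1 is a stereocentre in it, bearing the amide group, and N9 keeps the allyl group.

The geometries come from B3LYP-D3(BJ)/def2-SVP; the barriers, electronic energies in the gas phase, count from the complex of the two partners. The two molecules first bind to a complex that lies 4.2 kcal/mol below them at B3LYP/def2-SVP; from the separated molecules the saddle point stands at 7.8 kcal/mol: the barriers here count from the complex, where the climb starts. The depth of the complex is no sharp number here: in a double-zeta basis close partners borrow each other's basis functions, and that lowers both the complex and the transition state by a few kcal/mol against the separated molecules. Between B3LYP/def2-SVP and B3LYP-D3(BJ)/def2-SVP this step's barrier moves by -1.8 kcal/mol: from 12.0 kcal/mol to 10.2 kcal/mol. The class's own record, 386 steps computed alike: a median move of -2.1 kcal/mol, eight of ten from -3.4 kcal/mol to -1.1 kcal/mol: this step lies inside that span. The barrier at B3LYP/def2-SVP with the class's median added came within 1.3 kcal/mol of the barrier at B3LYP-D3(BJ)/def2-SVP in eight of ten or more of these steps: allow for as much on a next step of the class. For this step too the sum came within the allowance: 9.9 kcal/mol, 0.3 kcal/mol from its barrier at B3LYP-D3(BJ)/def2-SVP; without the median added the miss is 1.8 kcal/mol; this step is one of the 386 steps counted.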